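`COC(OC)[C@:3]1(C(F)(F)F)[CH2:9][C:4](=O)[O:2]1`

Start with the ring carbon C3: it carries a trifluoromethyl group and a dimethoxymethyl group, and it is bonded to O2 and to the methylene carbon C9. C4 is the carbonyl carbon, joined to O2 and C9. The lactone is a four-membered ring of one oxygen and three carbons. The reaction as drawn is `COC(OC)[C@:3]1(C(F)(F)F)[CH2:9][C:4](=O)[O:2]1>>COC(OC)[C:3](C(F)(F)F)=[O:2].O=[C:4]=[CH2:9]`.

As drawn, from left to right, this step is a [2+2] cycloreversion of a beta-lactone to a ketene and a carbonyl compound.

Two ring bonds break, C9-C3 and O2-C4. C3-O2 rises to a double bond, the carbonyl of the ketone, and C9-C4 rises to a double bond of the ketene.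

The forecaster pictured a polarised transition state with O2-C4 stretching first. The forecaster reasoned that the trifluoromethyl group would penalise positive charge at C3 and would raise the barrier. The forecaster judged that the dimethoxymethyl group would offer little compensation. The forecaster thought that the ester bond O2-C4 would be relatively easy to stretch. The forecaster argued that the two new double bonds would be offset by the two lost single bonds and by forming high-energy ketene. The trifluoromethyl ketone was also thought to be destabilised. The forecaster concluded that the fragmentation should cost energy overall.

Now to put a height on the step. What follows is electronic energy at ωB97M-V/def2-TZVP on geometries from B3LYP-D3(BJ)/def2-SVP in the gas phase wherever nothing else is named, with each barrier counted from the reactant at its lowest located minimum. The calculation finds a barrier of 54.3 kcal/mol in electronic energy above the reactant at its lowest located minimum at ωB97M-V/def2-TZVP//B3LYP-D3(BJ)/def2-SVP in the gas phase. The blind forecast of 45.0 kcal/mol for the barrier in electronic energy above the reactant at its lowest located minimum at ωB97M-V/def2-TZVP//B3LYP-D3(BJ)/def2-SVP in the gas phase came out 9.3 kcal/mol too low.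

A synthetic chemist will want that climb in other kinds of energy too. With zero-point energy the step shows a barrier of 51.0 kcal/mol in electronic energy with zero-point energy above the reactant at its lowest located minimum at ωB97M-V/def2-TZVP//B3LYP-D3(BJ)/def2-SVP in the gas phase. Enthalpy gives a barrier of 51.4 kcal/mol in enthalpy above the reactant at its lowest located minimum at ωB97M-V/def2-TZVP//B3LYP-D3(BJ)/def2-SVP in the gas phase. Free energy brings a barrier of 50.8 kcal/mol in free energy (harmonic, 1 atm) above the reactant at its lowest located minimum at ωB97M-V/def2-TZVP//B3LYP-D3(BJ)/def2-SVP in the gas phase. The low modes after Grimme give a barrier of 50.6 kcal/mol in free energy (low modes after Grimme, 1 atm) above the reactant at its lowest located minimum at ωB97M-V/def2-TZVP//B3LYP-D3(BJ)/def2-SVP in the gas phase. The standard state of a free energy for dissolved molecules is a fixed reference concentration of each species. Read that way, the harmonic treatment has a barrier of 50.8 kcal/mol in free energy (harmonic, 1 M) above the reactant at its lowest located minimum at ωB97M-V/def2-TZVP//B3LYP-D3(BJ)/def2-SVP in the gas phase. The Grimme treatment has a barrier of 50.6 kcal/mol in free energy (low modes after Grimme, 1 M) above the reactant at its lowest located minimum at ωB97M-V/def2-TZVP//B3LYP-D3(BJ)/def2-SVP in the gas phase.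

Next, the same geometries at other levels. The barrier in electronic energy above the reactant at its lowest located minimum in the gas phase, always with the saddle point and the minima on both sides as optimised at B3LYP-D3(BJ)/def2-SVP, comes to 53.3 kcal/mol at B3LYP-D3(BJ)/def2-SVP, 53.0 kcal/mol at M06-2X/6-311+G(d,p), 53.6 kcal/mol at M06-2X/def2-TZVP, 55.5 kcal/mol at ωB97X-D/def2-TZVP and 54.3 kcal/mol at ωB97M-V/def2-TZVP. In electronic energy in the gas phase, the change from B3LYP-D3(BJ)/def2-SVP to M06-2X/6-311+G(d,p)//B3LYP-D3(BJ)/def2-SVP moves the barrier, counted from the reactant at its lowest located minimum, by 0.3 kcal/mol, which counts as about the same. In electronic energy in the gas phase, the change from B3LYP-D3(BJ)/def2-SVP to M06-2X/def2-TZVP//B3LYP-D3(BJ)/def2-SVP moves the barrier, counted from the reactant at its lowest located minimum, by 0.2 kcal/mol, which counts as about the same. In electronic energy in the gas phase, the change from B3LYP-D3(BJ)/def2-SVP to ωB97X-D/def2-TZVP//B3LYP-D3(BJ)/def2-SVP raises the barrier, counted from the reactant at its lowest located minimum, by 2.2 kcal/mol.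

Solvent comes last. Going from the gas phase to a conductor-like polarizable continuum model of acetonitrile at B3LYP-D3(BJ)/def2-SVP, in electronic energy, lowers the barrier, counted from the reactant at its lowest located minimum, by 2.1 kcal/mol. Going from the gas phase to the SMD (solvation model based on density) continuum model of acetonitrile at B3LYP-D3(BJ)/def2-SVP, in electronic energy, lowers the barrier, counted from the reactant at its lowest located minimum, by 1.3 kcal/mol. Going from the gas phase to a conductor-like polarizable continuum model of toluene at B3LYP-D3(BJ)/def2-SVP, in electronic energy, lowers the barrier, counted from the reactant at its lowest located minimum, by 1.1 kcal/mol. Going from the gas phase to the SMD (solvation model based on density) continuum model of toluene at B3LYP-D3(BJ)/def2-SVP, in electronic energy, moves the barrier, counted from the reactant at its lowest located minimum, by 0.3 kcal/mol, which counts as about the same.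

That leaves where the step leads. The step ends on a reaction energy in electronic energy between the minima at the two ends of the path at B3LYP-D3(BJ)/def2-SVP in the gas phase that comes to 33.6 kcal/mol. The path has a reaction energy in electronic energy between the minima at the two ends of the path at ωB97M-V/def2-TZVP//B3LYP-D3(BJ)/def2-SVP in the gas phase that comes to 36.4 kcal/mol. The fragments have a reaction energy in electronic energy between the separate, relaxed molecules of the two sides at ωB97M-V/def2-TZVP//B3LYP-D3(BJ)/def2-SVP in the gas phase that comes to 39.7 kcal/mol. The blind forecast of 10.0 kcal/mol for the reaction energy in electronic energy between the separate, relaxed molecules of the two sides at ωB97M-V/def2-TZVP//B3LYP-D3(BJ)/def2-SVP in the gas phase came out 29.7 kcal/mol too low.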